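`C1CC[C:7]([N+:2](=[O:6])[O-:4])([CH:5]2CCC2)CC1`

Notes to self: one saddle point, several barriers, keep them apart.

The reactant carries a six-membered ring and a four-membered ring, joined by one carbon-carbon bond. C7 belongs to the six-membered ring and bears the nitro group, so it has no hydrogen: its neighbours are N2, C5 and two ring carbons. N2 is drawn with a positive formal charge, O4 with a negative one, and O6 is doubly bonded to N2. C5, the neighbour of C7, belongs to the four-membered ring and carries H5.

As drawn: `C1CC[C:7]([N+:2](=[O:6])[O-:4])([CH:5]2CCC2)CC1>>[O:6]=[N:2][OH:4].C1CC[C:7](=[C:5]2CCC2)CC1`.

The step drawn here, read from left to right, is a five-centre loss of nitrous acid from a nitroalkane.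

Reading the two sides, H5-C5 breaks, H5-O4 forms and C7-N2 breaks. The oxygen that picks up H5 is O4, the one drawn with the negative charge. C5-C7 rises to a double bond, and the two rings stay on either end of it.

Open questions. How high is the saddle point? From which minimum does the count start? How far does the number move with the level, and how far with a continuum solvent? And where does the step end up?

Convention for these notes: unless something else is named, an energy here is an electronic energy at ωB97M-V/def2-TZVP on geometries from B3LYP-D3(BJ)/def2-SVP in the gas phase and a barrier is counted from the reactant at its lowest located minimum.

For the height of the saddle point, the calculation gives a barrier of 51.3 kcal/mol in electronic energy above the reactant at its lowest located minimum at ωB97M-V/def2-TZVP//B3LYP-D3(BJ)/def2-SVP in the gas phase.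

Now the starting point. The minimum at the reactant end of the path is a zero of its own. Counted from there, the same saddle point has a barrier of 43.8 kcal/mol in electronic energy above the minimum at the reactant end of the path at ωB97M-V/def2-TZVP//B3LYP-D3(BJ)/def2-SVP in the gas phase.

Next question: how far does the number move with the level? With the saddle point and the minima on both sides kept as optimised at B3LYP-D3(BJ)/def2-SVP, the barrier in electronic energy above the reactant at its lowest located minimum in the gas phase comes to 48.2 kcal/mol at B3LYP-D3(BJ)/def2-SVP, 57.8 kcal/mol at M06-2X/6-31G(d), 53.5 kcal/mol at M06-2X/def2-TZVP, 51.9 kcal/mol at PBE0-D3(BJ)/def2-SVP and 51.3 kcal/mol at ωB97M-V/def2-TZVP.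

Each comparison below starts from the level that made the geometries. For the first one, going from B3LYP-D3(BJ)/def2-SVP to M06-2X/6-31G(d)//B3LYP-D3(BJ)/def2-SVP, in electronic energy in the gas phase, raises the barrier, counted from the reactant at its lowest located minimum, by 9.6 kcal/mol. Staying with the same functional family, going from B3LYP-D3(BJ)/def2-SVP to M06-2X/def2-TZVP//B3LYP-D3(BJ)/def2-SVP, in electronic energy in the gas phase, raises the barrier, counted from the reactant at its lowest located minimum, by 5.3 kcal/mol. The remaining comparison: going from B3LYP-D3(BJ)/def2-SVP to PBE0-D3(BJ)/def2-SVP//B3LYP-D3(BJ)/def2-SVP, in electronic energy in the gas phase, raises the barrier, counted from the reactant at its lowest located minimum, by 3.7 kcal/mol.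

Last come the continuum solvents, two models for each of two solvents. Going from the gas phase to a conductor-like polarizable continuum model of acetonitrile at B3LYP-D3(BJ)/def2-SVP, in electronic energy, lowers the barrier, counted from the reactant at its lowest located minimum, by 1.6 kcal/mol, and going from the gas phase to the SMD (solvation model based on density) continuum model of acetonitrile at B3LYP-D3(BJ)/def2-SVP, in electronic energy, lowers the barrier, counted from the reactant at its lowest located minimum, by 1.2 kcal/mol. For the other solvent, going from the gas phase to a conductor-like polarizable continuum model of toluene at B3LYP-D3(BJ)/def2-SVP, in electronic energy, moves the barrier, counted from the reactant at its lowest located minimum, by 0.8 kcal/mol: the two values count as about the same, and going from the gas phase to the SMD (solvation model based on density) continuum model of toluene at B3LYP-D3(BJ)/def2-SVP, in electronic energy, moves the barrier, counted from the reactant at its lowest located minimum, by 0.8 kcal/mol: the two values count as about the same.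

Where does the step lead?

The step has a reaction energy of 12.9 kcal/mol in electronic energy between the minima at the two ends of the path at ωB97M-V/def2-TZVP//B3LYP-D3(BJ)/def2-SVP in the gas phase.

It also has a reaction energy of 14.5 kcal/mol in electronic energy between the minima at the two ends of the path at B3LYP-D3(BJ)/def2-SVP in the gas phase.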